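`C[C:2]([CH3:10])=[C:3](C)[N-:4][N+:7]#[C:5]c1ccccc1Cl`

You have two bonds to watch here, H10-C10 and H10-C5, one to break and one to make, and both involve H10: `C[C:2]([CH3:10])=[C:3](C)[N-:4][N+:7]#[C:5]c1ccccc1Cl>>C[C:2](=[CH2:10])/[C:3](C)=[N:4]\[N:7]=[CH:5]\c1ccccc1Cl`.

As drawn, from left to right, this step is a [1,6] shift of hydrogen from a methyl group, cis to the dipole on the far carbon of the vinyl group, to the nitrile carbon of an N-vinyl nitrile imine, giving an azine. This shift is one of two rival steps of this nitrile imine, and this calculation does not show it to beat the other, ring closure to a 4H-pyrazole.

What do you have on the left? You have the nitrile imine, with a chain of C5, N7 and N4, a triple bond drawn between C5 and N7, a positive formal charge on N7 and a negative formal charge on N4. C5 carries a phenyl group with chlorine at an ortho position, and in the reactant it bears no hydrogen. N4 is bonded to C3, which carries a methyl group and is double-bonded to C2. C2 carries two methyl groups, and C10 is the carbon of one of them, with H10 among its three hydrogens.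

And what do you have on the right? You have the azine, which carries no formal charge. Which bond goes, and which one is new? H10-C10 breaks and H10-C5 forms, leaving C10 as a methylene end. What happens to the atoms between them? C10-C2 rises to a double bond. C2-C3 drops to a single bond. C3-N4 rises to a double bond. N7-C5 is drawn as a double bond in the azine, where the nitrile imine has the triple bond.

Barriers are told in electronic energy, at B3LYP-D3(BJ)/def2-SVP; barriers are heights above the reactant at its lowest located minimum; a solvent model enters by single points alone, on the geometries optimised in the gas phase. This step has a barrier of 24.5 kcal/mol in the gas phase and one of 23.6 kcal/mol in a conductor-like polarizable continuum model of acetonitrile: a change of -0.9 kcal/mol. With 99 steps of this class counted, the same change of medium shifts the barrier by -0.7 kcal/mol in the median, and by -1.1 kcal/mol to -0.3 kcal/mol in eight of ten; this step belongs to those counted and lies within that span. Where a further step of this class comes in, take 0.7 kcal/mol off the value in the gas phase, and the result estimates that step's barrier in the conductor-like model of acetonitrile, the margin being 0.4 kcal/mol (so far does the span reach from its median); the margin speaks of the shift alone and leaves open whether the continuum model is right; with 0.4 kcal/mol of margin on 0.7 kcal/mol, eight cases of ten share the sign of the shift, while its size runs from -1.1 kcal/mol to -0.3 kcal/mol: which way is settled, how far is not. With this step's own numbers the rule reads 24.5 kcal/mol less 0.7 kcal/mol, or 23.8 kcal/mol; the barrier computed in the conductor-like model of acetonitrile is 23.6 kcal/mol, so that 0.2 kcal/mol lies between the two, inside the margin; without the 0.7 kcal/mol of the rule the gap is 0.9 kcal/mol.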